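The first thought on seeing the structures concerns the silyl group and its two oxygens: `CC[C:4](=[O:5])/[C:3](OC)=[C:6](/C)[O:9][SiH3:8]>>CC/[C:4]([O:5][SiH3:8])=[C:3](\OC)[C:6](C)=[O:9]`. The step drawn here, read from left to right, is a 1,5-shift of a silyl group between the two oxygens of a silyl enol ether of a 1,3-dicarbonyl compound. On the left Si8 is bound to O9, C3-C6 is drawn double and O5 is the carbonyl oxygen on C4. On the right Si8 is bound to O5, C4-C3 is drawn double and O9 is the carbonyl oxygen on C6. C3 carries a methoxy group, C4 an ethyl group and C6 a methyl group. In this one step O5-Si8 forms and O9-Si8 breaks, while C4-C3 and C6-O9 each rise to a double bond and C3-C6 and O5-C4 each drop to a single bond.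

The forecaster pictured silicon as briefly pentacoordinate at the transition state, bound to both oxygens. It reasoned that silicon would tolerate such a geometry readily. The forecaster expected the conjugated backbone to be planar already and the two oxygens to stand close, and it thought that bringing silicon between them should be the main reorganization. The forecaster judged that the small silyl group would meet negligible resistance. The forecaster inferred a value for the barrier from these points and from what it thought typical of a silyl transfer between two oxygens in a chelating arrangement. The forecaster assumed that the groups at the two ends would be nearly alike, and that the methoxy group on C3 would donate into both ends about equally. The forecaster reasoned that reactant and product would be close in energy, so the transition state should lie roughly midway. It expected the forming and breaking silicon-oxygen bonds to be of similar length, each stretched beyond a normal single bond. The forecaster judged that the forming bond to O5 would be marginally longer than the breaking bond to O9, since the ketone oxygen next to the ethyl group would be slightly less nucleophilic early in the approach.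

The calculation now takes these questions one at a time. Energies are given in free energy (low modes after Grimme, 1 atm) at B3LYP-D3(BJ)/def2-TZVP//B3LYP-D3(BJ)/def2-SVP in the gas phase, unless something else is named, and a barrier is counted from the reactant at its lowest located minimum. For the two sides of the step, the calculation arrives at a reaction energy in free energy (low modes after Grimme, 1 atm) between the separate, relaxed molecules of the two sides at B3LYP-D3(BJ)/def2-TZVP//B3LYP-D3(BJ)/def2-SVP in the gas phase that comes to 0.3 kcal/mol. The climb from the reactant is the next question. The computed saddle point gives a barrier of 6.8 kcal/mol in free energy (low modes after Grimme, 1 atm) above the reactant at its lowest located minimum at B3LYP-D3(BJ)/def2-TZVP//B3LYP-D3(BJ)/def2-SVP in the gas phase. The blind forecast of 17.0 kcal/mol for the barrier in free energy (low modes after Grimme, 1 atm) above the reactant at its lowest located minimum at B3LYP-D3(BJ)/def2-TZVP//B3LYP-D3(BJ)/def2-SVP in the gas phase lies 10.2 kcal/mol over the calculated value. This saddle point has a single imaginary frequency of 271i cm-1. Of the stretching of the two forming and breaking bonds in the imaginary mode, O5-Si8 makes up 50%.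

Now the silicon-oxygen distances. The path starts with Si8 on O9, with O9-Si8 measuring 1.72 Å at the reactant end of the path. Its other end has Si8 on O5, with O5-Si8 measuring 1.72 Å at the product end of the path. The optimised transition state has O5-Si8 measuring 1.90 Å at the transition state. The forecast of 1.97 Å for O5-Si8 is 0.07 Å longer than the calculated value and counts as a hit. For the bond to O9, the same structure has O9-Si8 measuring 1.89 Å. The forecast of 1.92 Å for O9-Si8 is 0.03 Å longer than the calculated value and counts as a hit.

Bond orders are Wiberg bond orders in the IAO basis and charges are IAO charges, at B3LYP-D3(BJ)/def2-SVP. The migrating silicon, Si8, carries a charge of 0.87 e on Si8 at the reactant end of the path and then a charge of 0.85 e on Si8 at the transition state. The oxygen it leaves, O9, carries a charge of -0.53 e on O9 at the reactant end of the path and then a charge of -0.47 e on O9 at the transition state. The oxygen it approaches, O5, carries a charge of -0.44 e on O5 at the reactant end of the path and then a charge of -0.46 e on O5 at the transition state. The two bonds to silicon appear as O5-Si8 with a bond order of 0.48 and O9-Si8 with a bond order of 0.48. Along the carbon chain the structure has C4-C3 with a bond order of 1.31 beside C3-C6 with a bond order of 1.32. The two carbon-oxygen bonds appear as C6-O9 with a bond order of 1.38 and O5-C4 with a bond order of 1.39.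

What remains is how far the shift has come. O5-Si8 stands at 60% of its change in bond order, and O9-Si8 stands at 40% of its change in bond order. The two forming and breaking bonds have made 50% of their change in bond order on average. The blind forecast that the transition state would be central holds: the transition state is central.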